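The two reactions share one skeleton. In the hydroxy member, `C/[C:6](N)=[C:1](/O)[CH:4]=[O:9]>>C[C@@:6]1(N)[O:9][CH:4]=[C:1]1O`, an open chain closes to a ring of four atoms as drawn in the product. In the methyl member, `C/[C:1]([CH:4]=[O:9])=[C:6](/C)N>>C[C:1]1=[CH:4][O:9][C:6]1(C)N`, the same closure takes place. In both, C6 bears an amino group and a methyl group, C4 is the aldehyde carbon, and O9 is its oxygen. The new bond C6-O9 forms. The group that is varied stands on C1. C1 is bonded to C6 on one side and to C4 on the other, and it takes no part in the new bond itself. The reactants are `C/C(N)=C(/O)C=O` and `C/C(N)=C(/C)C=O`.

From the structures alone, the forecaster reasoned that the difference would have to come from how the group on C1 acts on the open chain, on the saddle point and on the ring. The forecaster argued, mistakenly, that a hydroxy group would donate into the aldehyde and would add to the delocalization already supplied by the amino group; in fact a hydroxy group on C1 is cross-conjugated with the aldehyde and donates toward C6. It reasoned that the hydroxy hydrogen could also turn toward the aldehyde oxygen, and that both this and the supposed donation into the aldehyde would stabilize the starting chain. Closing the ring was expected to pull the aldehyde out of conjugation, and the forecaster thought that this would be the dearer step where the conjugation is stronger. The forecaster judged that the methyl group would offer only mild donation and that its reactant would be less stabilized against the saddle point.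

For the energies, what follows is electronic energy at ωB97M-V/def2-TZVP on geometries from B3LYP-D3(BJ)/def2-SVP in the gas phase wherever nothing else is named, with each barrier counted from the minimum at the reactant end of the path. On the order of the two members, the blind forecast that the methyl member would have the lower barrier holds: the barrier in electronic energy above the minimum at the reactant end of the path at ωB97M-V/def2-TZVP//B3LYP-D3(BJ)/def2-SVP in the gas phase for the methyl member, 35.2 kcal/mol, is lower than that for the hydroxy member, 40.2 kcal/mol. The barrier in electronic energy above the minimum at the reactant end of the path at ωB97M-V/def2-TZVP//B3LYP-D3(BJ)/def2-SVP in the gas phase of the hydroxy member lies 5.0 kcal/mol above that of the methyl member. As to the size of that gap: the blind forecast of 4.0 kcal/mol for the gap by which the methyl member would lie below the other, both barriers taken in electronic energy above the minimum at the reactant end of the path at ωB97M-V/def2-TZVP//B3LYP-D3(BJ)/def2-SVP in the gas phase, came out 1.0 kcal/mol too small, which counts as a hit.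

The next thing to ask about is the new bond at each saddle point, where the reacting atoms form a ring of four atoms. For that purpose, the bond orders are of Wiberg's kind, in the IAO basis, at B3LYP-D3(BJ)/def2-SVP. Set side by side, the share of its change in bond order that C6-O9 has made at the transition state of the methyl member, 37%, and that at the transition state of the hydroxy member, 40%, are about the same. In the calculation's classification, the transition state of the hydroxy member is central, and the transition state of the methyl member is early.

There remains the question of where each step ends. Between the two end points, the reaction energy in electronic energy between the minima at the two ends of the path at ωB97M-V/def2-TZVP//B3LYP-D3(BJ)/def2-SVP in the gas phase for the hydroxy member, 28.0 kcal/mol, is higher than that for the methyl member, 23.9 kcal/mol.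

The geometries' own level gives a second view of the two barriers. The hydroxy member has a 43.3 kcal/mol barrier in electronic energy above the minimum at the reactant end of the path at B3LYP-D3(BJ)/def2-SVP in the gas phase for the hydroxy member. The methyl member has a 37.5 kcal/mol barrier in electronic energy above the minimum at the reactant end of the path at B3LYP-D3(BJ)/def2-SVP in the gas phase for the methyl member.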